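Student: How do I read this step from its structures, and which atoms take part?

Tutor: Begin with the groups that sit on and next to the reacting atoms in the step as drawn: `[CH3:7][OH:4].CC(C)O[C@@H](C)[CH:3]=[O:8]>>[CH2:7]=[O:4].CC(C)O[C@@H](C)[CH2:3][OH:8]`. As drawn, from left to right, this step is an uncatalysed transfer of two hydrogens from an alcohol to a carbonyl group. The alcohol is methanol: C7 bears three hydrogens, H7 among them, and O4 bears H4. The other molecule is an aldehyde. Its carbonyl carbon C3 is double-bonded to O8 and bears one hydrogen of its own. The neighbouring carbon of C3 is a stereocentre with a methyl group, an isopropoxy group and one hydrogen. Now follow the two hydrogens. H7 leaves C7 and passes to C3: the H7-C7 bond breaks and the H7-C3 bond forms. H4 leaves O4 and passes to O8: the O4-H4 bond breaks and the H4-O8 bond forms. C7-O4 rises to a double bond, and methanol becomes formaldehyde. C3-O8 drops to a single bond, and the aldehyde becomes an alcohol in which C3 bears two hydrogens and O8 bears the former H4. One level serves throughout, B3LYP-D3(BJ)/def2-SVP, and the energies are electronic; a barrier is counted from the separated molecules; a solvent model enters by single points alone, on the geometries optimised in the gas phase. In the gas phase this step's barrier is 19.6 kcal/mol; in a conductor-like polarizable continuum model of toluene it is 20.9 kcal/mol: the change of medium shifts the barrier by +1.3 kcal/mol. With 249 steps of this class counted, the barrier shifts by a median of +1.4 kcal/mol, in eight of ten steps by +1.0 kcal/mol to +1.7 kcal/mol; this step is one of the counted; it lies within that span. Should a further step of the class come up, the barrier in the gas phase plus 1.4 kcal/mol serves as the estimate of the one in the conductor-like model of toluene, the margin being 0.4 kcal/mol (so far does the span reach from its median); that margin is on the change of medium alone. With this step's own numbers the rule reads 19.6 kcal/mol plus 1.4 kcal/mol, or 21.0 kcal/mol; in the conductor-like model of toluene the calculation finds 20.9 kcal/mol, so that 0.1 kcal/mol lies between the two, inside the margin; with nothing added the gap would be 1.3 kcal/mol. B3LYP-D3(BJ)/def2-SVP puts this step's gas-phase barrier too low: on the same geometries ωB97M-V/def2-TZVP gives 28.9 kcal/mol.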